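In `CO[C:1]([O:8][CH2:5][C:2](CC#N)=[CH2:6])=[S:7]>>CO[C:1](=[O:8])[S:7][CH2:6][C:2](CC#N)=[CH2:5]`, which bonds change, and what should I allow for when I quote the barrier?

S7-C6 has to be made and O8-C5 has to be broken. The step drawn here, read from left to right, is a concerted [3,3] rearrangement of an O-allylic thiono compound to the S-allylic thiolo compound. Start at C1 of the reactant: it bears a methoxy group, a double bond to S7 and a single bond to O8. O8 carries the methylene carbon C5, and C5 is joined to C2. C2 bears a cyanomethyl group, a methylene carrying the cyano group, and a double bond to the methylene end C6. Read from S7, the chain runs through C1, O8, C5 and C2 to C6, and its two ends are the atoms that bond. At the saddle point these six atoms form a ring, in the chair shape. In the product, C1-O8 rises to a double bond, S7-C1 drops to a single bond, C5-C2 rises to a double bond and C2-C6 drops to a single bond. S7 now links C1 to the methylene C6, and C5 has become the methylene end on C2.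

Electronic energies in the gas phase, barriers from the reactant at its lowest located minimum; both levels on geometries from B3LYP-D3(BJ)/def2-SVP. -2.2 kcal/mol: by so much this step's barrier moves from B3LYP/def2-SVP, 29.7 kcal/mol, to B3LYP-D3(BJ)/def2-SVP, 27.5 kcal/mol. That move has a median of -2.2 kcal/mol in its class (201 steps computed alike) and runs from -3.5 kcal/mol to -1.0 kcal/mol in eight of ten: this step lies inside that span. The barrier at B3LYP-D3(BJ)/def2-SVP of a next step computed alike is estimated by its barrier at B3LYP/def2-SVP with the class's median added, give or take 1.3 kcal/mol: it held in eight of ten or more of these steps. Taken as it is, this step's barrier at B3LYP/def2-SVP misses the one at B3LYP-D3(BJ)/def2-SVP by 2.2 kcal/mol; once the median is added the distance is 0.0 kcal/mol (the sum: 27.5 kcal/mol): within the allowance. None of the 201 steps counted is this step.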